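The forecaster could see the drawn reaction, the list of bonds that change, the level and the medium. It could see no number of the calculation, neither an energy nor a length. The drawing is this: `[CH2:4]=[N+:8]=[N-:7].CC(C)C[CH:5]=[C:3](C)C>>CC(C)C[C@@H:5]1[CH2:4][N:8]=[N:7][C:3]1(C)C`.

The step drawn here, read from left to right, is a 1,3-dipolar cycloaddition of a diazo compound to an alkene.

Partner A is `[CH2:4]=[N+:8]=[N-:7]`, which bears C4, N7 and N8, and partner B is `C[C:3](C)=[CH:5]CC(C)C`, which bears C3 and C5.

What must happen to the atoms? The drawing settles that much. Two bonds form, C4-C5 and N7-C3. The product has a ring of five atoms, and its members in sequence are C3, C5, C4, N8 and N7. C5-C3 drops to a single bond. C4-N8 drops to a single bond as well. In the product C3 bears two methyl groups, and C5 bears a hydrogen and the branched alkyl chain.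

How should the two new bonds stand at the transition state? The forecaster reasoned that the carbon end of partner A should be the electron-rich end. It expected C4-C5 to be the shorter forming bond at that point. The forecaster argued that N7-C3 would stay longer because bond formation at the fully substituted C3 would be harder for a nucleophilic dipole.

How high should the barrier be? The forecaster reasoned that an alkene with three alkyl groups and no acceptor would leave a wide frontier gap. It thought that the two methyl groups on C3 would add repulsion against the approaching dipole. The forecaster concluded that both factors would raise the barrier above that of an activated alkene.

And where on the path should the transition state sit? The forecaster judged that an unactivated alkene would make the step only moderately exothermic. It concluded that the transition state should be central.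

Now the calculation, and the carbon-carbon bond comes up for the opening question. The path ends in the product with C4-C5 measuring 1.54 Å at the product end of the path. The calculation then has C4-C5 measuring 2.27 Å at the transition state. The forecast of 2.20 Å for C4-C5 was 0.07 Å too short, which counts as a hit.

What of the bond at the nitrogen end? The product carries N7-C3 measuring 1.50 Å at the product end of the path. The optimised structure of the saddle point has N7-C3 measuring 2.29 Å at the transition state. The forecast of 2.50 Å for N7-C3 was 0.21 Å too long.

The next question needs a convention: by bond order is meant the Wiberg bond order in the IAO basis, by charge the IAO charge, at B3LYP-D3(BJ)/def2-SVP. How far have the bonds come at the saddle point? Along the path the bonds change in one stage. The two forming bonds show C4-C5 with a bond order of 0.34 at the transition state and N7-C3 with a bond order of 0.27. Within the partners the calculation finds C4-N8 with a bond order of 1.30, C5-C3 with a bond order of 1.54 and N8-N7 with a bond order of 2.27. C4-C5 has made 35% of its change in bond order, and N7-C3 has made 29% of its change in bond order. On average the two forming bonds stand at 32% of their change in bond order. The blind forecast that the transition state would be central does not hold: the transition state is early.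

What does the climb cost? Energies are given in electronic energy at ωB97M-V/def2-TZVP//B3LYP-D3(BJ)/def2-SVP in the gas phase and a barrier is counted from the complex of the two partners, unless something else is named. Over the whole step the path comes to a -35.0 kcal/mol reaction energy at ωB97M-V/def2-TZVP//B3LYP-D3(BJ)/def2-SVP in the gas phase, in electronic energy, between the minima at the two ends of the path. The price of bending the two partners is the next matter. The electronic distortion energy of partner B at B3LYP-D3(BJ)/def2-SVP in the gas phase, 10.1 kcal/mol, is smaller than that of partner A, 19.9 kcal/mol. The 19.9 kcal/mol of electronic energy to distort partner A, the 10.1 kcal/mol of electronic energy to distort partner B and the electronic interaction energy of -13.6 kcal/mol between them add up to the barrier of 16.4 kcal/mol in electronic energy above the separated molecules at B3LYP-D3(BJ)/def2-SVP in the gas phase. For the step itself the calculation arrives at a 23.3 kcal/mol barrier at ωB97M-V/def2-TZVP//B3LYP-D3(BJ)/def2-SVP in the gas phase, in electronic energy, above the complex of the two partners. The blind forecast of 25.0 kcal/mol for the barrier in electronic energy above the complex of the two partners at ωB97M-V/def2-TZVP//B3LYP-D3(BJ)/def2-SVP in the gas phase was 1.7 kcal/mol too high, which counts as a hit.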